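`C[N-:2][N+:9]#[C:4]C(F)(F)F.CC(=O)O[CH:1]=[CH2:6]`

A trifluoromethyl group stands on C4, a methyl group on N2 and an acetoxy group on C1 in the reaction as drawn: `C[N-:2][N+:9]#[C:4]C(F)(F)F.CC(=O)O[CH:1]=[CH2:6]>>CC(=O)O[C@@H:1]1[C:4](C(F)(F)F)=[N:9][N:2](C)[CH2:6]1`.

As drawn, from left to right, this step is a 1,3-dipolar cycloaddition of a nitrile imine to an alkene.

What are the two molecules? The nitrile imine is `C[N-:2][N+:9]#[C:4]C(F)(F)F`: N2 bears the negative charge, N9 bears the positive charge, and a triple bond joins N9 to C4. The alkene is vinyl acetate, `CC(=O)O[CH:1]=[CH2:6]`: C1 carries one hydrogen beside the acetoxy oxygen, and C6 is the methylene end of the double bond.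

Which bonds change? Two bonds form, C4-C1 and N2-C6. C1-C6 drops to a single bond. C4-N9, drawn triple in the nitrile imine, stands double in the product.

What does the product look like? It is `CC(=O)O[C@@H:1]1[C:4](C(F)(F)F)=[N:9][N:2](C)[CH2:6]1`, a five-membered ring with no formal charges. C1 and C4 are neighbours in this ring, and C1 is a stereocentre, drawn with one configuration.

What shape do the reacting atoms take at the saddle point? There they form a ring of five atoms.

The structures are the gas-phase ones throughout, and a solvent model is laid on them in single-point calculations; each barrier stands above the separated molecules; barriers are told in electronic energy, at B3LYP-D3(BJ)/def2-SVP.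

The barrier of this step is 2.8 kcal/mol in the gas phase, 4.6 kcal/mol in a conductor-like polarizable continuum model of toluene; the shift with the change of medium is +1.8 kcal/mol.

Looking at all 217 counted steps of this class, this change of medium moves the barrier by +1.2 kcal/mol in the median; +0.8 kcal/mol to +1.7 kcal/mol covers eight of ten steps; this step, itself counted, lies above that span.

Should a further step of the class come up, add 1.2 kcal/mol to its barrier in the gas phase to estimate the one in the conductor-like model of toluene; the margin on that is 0.5 kcal/mol (so far does the span reach from its median); that margin is on the change of medium alone.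

For the step at hand, 2.8 kcal/mol plus 1.2 kcal/mol gives 4.0 kcal/mol; the calculation in the conductor-like model of toluene gives 4.6 kcal/mol, a distance of 0.6 kcal/mol, outside the margin; without the 1.2 kcal/mol of the rule the gap is 1.8 kcal/mol.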